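`CC[C:2](=[CH2:8])[CH:1]=[O:4].C1C[CH:7]=[CH:6]1`

Both reactions start from `[CH:7]1=[CH:6]CC1` and from a frame in which the methylene carbon C8 is double-bonded to C2, and C2 is joined to C1, the aldehyde carbon with its oxygen O4. In both, C8-C6 and O4-C7 form, C2-C1 rises to a double bond, and C8-C2, C1-O4 and C6-C7 each drop to a single bond. At the transition state the reacting atoms form a ring of six atoms, exo in each reaction. What differs is the one group on C2: ethyl in `[CH2:8]=[C:2]([CH:1]=[O:4])CC`, chloro in `[CH2:8]=[C:2](Cl)[CH:1]=[O:4]`. C2 is a reacting atom: it takes on no new bond, and two of its own bonds change.

What has to be known? How high is the barrier with each group? What happens at the two new bonds, one of them starting next to C2 and the other further off? Where does each step end?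

First the terms of any energy: energies are given in electronic energy at ωB97M-V/def2-TZVP//B3LYP-D3(BJ)/def2-SVP in the gas phase, unless something else is named, and a barrier is counted from the separated molecules. As for the exchange of the group, going from the ethyl member to the chloro member lowers the barrier in electronic energy above the separated molecules at ωB97M-V/def2-TZVP//B3LYP-D3(BJ)/def2-SVP in the gas phase by 4.4 kcal/mol, from 23.9 kcal/mol to 19.5 kcal/mol.

That is one number for the whole step, and a sceptic wants to see the structures behind it. How far a bond has come needs a measure: by bond order is meant the Wiberg bond order in the IAO basis, at B3LYP-D3(BJ)/def2-SVP. C8 is bonded directly to C2. The next bond to ask about is C8-C6. How long is it in each reaction? The optimised structures have C8-C6 at 2.06 Å at the transition state of the ethyl member and C8-C6 at 2.03 Å at the transition state of the chloro member. O4 stands two bonds from C2, through C1. What of O4-C7? O4-C7 at the transition state of the ethyl member, 2.21 Å, is shorter than that bond at the transition state of the chloro member, 2.27 Å.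

Lengths alone leave a question open: which of the two new bonds has come further in each member? C8-C6 is further along than O4-C7 at the transition state of the ethyl member, and C8-C6 is further along than O4-C7 at the transition state of the chloro member. How evenly do the two bonds change? The synchronicity at the transition state of the chloro member, 0.69, is smaller than that at the transition state of the ethyl member, 0.76. How much of the change has been made at the saddle point? The mean share of their change in bond order that the two forming bonds have made at the transition state of the ethyl member, 36%, and that at the transition state of the chloro member, 35%, are about the same, and the transition state is early in both members.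

Then the end of each step: the reaction energy in electronic energy between the separate, relaxed molecules of the two sides at ωB97M-V/def2-TZVP//B3LYP-D3(BJ)/def2-SVP in the gas phase for the ethyl member, -33.7 kcal/mol, is higher than that for the chloro member, -37.6 kcal/mol. The level used for the geometries carries barriers of its own: the barrier in electronic energy above the separated molecules at B3LYP-D3(BJ)/def2-SVP in the gas phase for the chloro member, 12.9 kcal/mol, is lower than that for the ethyl member, 17.0 kcal/mol.

Does the O4-C7 distance at the transition state go along with the barrier here?

In this pair the lower barrier in electronic energy above the separated molecules at ωB97M-V/def2-TZVP//B3LYP-D3(BJ)/def2-SVP in the gas phase goes with the longer O4-C7 distance at the transition state.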